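`C[C:1](=O)[O:7][N-:3][C:2](=[O:6])[C:4]1(C2CCC2)CC1`

The bonds to settle are C4-N3, C4-C2 and N3-O7 in `C[C:1](=O)[O:7][N-:3][C:2](=[O:6])[C:4]1(C2CCC2)CC1>>C[C:1](=O)[O-:7].C1CC([C:4]2([N:3]=[C:2]=[O:6])CC2)C1`. Here C4-N3 forms, while C4-C2 and N3-O7 break. As drawn, from left to right, this step is a Lossen rearrangement of an O-acyl hydroxamate anion to an isocyanate and a carboxylate ion. The anion holds a three-membered ring, and a four-membered ring is attached to it. C4 is the ring atom that carries both that second ring and the carbonyl carbon C2. The formal charge is on N3, which is bonded to both C2 and O7, and O7 is bonded to the carbonyl carbon C1 of the acetyl end.

Bond orders are Wiberg bond orders in the IAO basis and charges are IAO charges, at B3LYP-D3(BJ)/ma-def2-SVP (with p functions on hydrogen). Three bonds have to change, so the open questions are plain. Does N3-O7 go first, or does C4 move over to N3 while that bond is still there? How far has each bond come at the saddle point? Where does the charge go? How high is the climb?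

Begin with the geometry. The two bonds that break stand at a C4-C2 distance of 1.53 Å at the reactant end of the path and an N3-O7 distance of 1.46 Å. The optimised saddle point has C4-N3 at 2.00 Å and C4-C2 at 1.66 Å and N3-O7 at 2.16 Å at the transition state. The new bond comes to a C4-N3 distance of 1.42 Å at the product end of the path.

Now the progress of each bond. N3-O7 has covered 72% of the way to its product bond order at the transition state, C4-N3 has covered 30% of the way to its product bond order, and C4-C2 has covered 34% of the way to its product bond order. In the calculation, along the path C4-N3 lags behind N3-O7, and along the path C4-C2 lags behind N3-O7. The bond order of C4-C2 at the transition state, 0.62, is larger than that of N3-O7, 0.25. The carbon at the centre of the new isocyanate unit has a C2-N3 bond order of 1.70 at the transition state and a C2-O6 bond order of 1.57. On the departing fragment the structure has a C1-O7 bond order of 1.40.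

And the charge? The leaving oxygen is the place to look, with O7 with a charge of -0.28 e at the reactant end of the path and O7 with a charge of -0.59 e at the transition state. The nitrogen has N3 with a charge of -0.39 e at the reactant end of the path and N3 with a charge of -0.29 e at the transition state.

Where between reactant and product does this structure lie? The saddle point is central, and on average the three forming and breaking bonds stand at 46% of their change in bond order at the transition state. Along the path the bonds change in one stage, with a synchronicity of 0.71 at the transition state.

That leaves the energy. Here the level is ωB97M-V/def2-TZVP//B3LYP-D3(BJ)/ma-def2-SVP (with p functions on hydrogen) in a conductor-like polarizable continuum model of water, energies are told in free energy (harmonic, 1 M) and a barrier is measured from the minimum at the reactant end of the path, save where something else is named; the geometries were optimised in that medium too. The climb to the saddle point comes out as a barrier that comes to 23.6 kcal/mol in free energy (harmonic, 1 M) above the minimum at the reactant end of the path at ωB97M-V/def2-TZVP//B3LYP-D3(BJ)/ma-def2-SVP (with p functions on hydrogen) in a conductor-like polarizable continuum model of water. The step ends with a -35.5 kcal/mol reaction energy in free energy (harmonic, 1 M) between the minima at the two ends of the path at ωB97M-V/def2-TZVP//B3LYP-D3(BJ)/ma-def2-SVP (with p functions on hydrogen) in a conductor-like polarizable continuum model of water.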